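Notes to self on a four-centre exchange, forecast against calculation. What the forecaster could see: the drawn reactant `C[C:9](=O)[CH:5](N)N[C:8](=O)[NH2:2]`, the two drawn products `N[CH:5]1N[C:8]1=O` and `C[C:9](=O)[NH2:2]`, and the four bonds that change. What it could not see: any geometry, any bond order, any energy from the calculation.

Reading the drawing myself. C5 is the carbon that bears an amino group, the acetyl carbon C9 and the inner urea nitrogen. That nitrogen is bonded to the carbonyl carbon C8, and C8 bears the terminal amino nitrogen N2. Between reactant and products, C5-C9 breaks and C8-N2 breaks, while C9-N2 forms and C5-C8 forms. The new C5-C8 bond closes a three-membered ring made of C5, the inner nitrogen and C8, with the carbonyl group kept on C8. The other product holds the acetyl group on N2. The reacting atoms C5, C9, N2 and C8 form a ring of four atoms at the transition state.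

Now the forecaster's reasoning. The forecaster reasoned that an exchange of this kind in a neutral molecule, with nothing to help it, would be very costly in itself. It expected the small ring with its carbonyl group to be a poor product, and it expected the conjugation of the urea to be given up as well. The forecaster concluded that the products would lie well above the reactant. From that the forecaster inferred that the transition state should look like the products, so it should be late. For the lengths, it expected C5-C8 to be fairly short at the transition state, and it expected C8-N2 to be well stretched there. The cost of the small ring should, in the forecaster's view, come on top of the cost of the exchange, and the guessed barrier was built from both.

The saddle point and the energies are the RGD1 data set's: electronic energies at B3LYP-D3/TZVP in the gas phase, each side as the set optimised it, each molecule on its own. The set assigned the saddle point to this reaction with a trained classifier and reports no path followed from it at a DFT level. Bond orders (Wiberg, IAO basis) and IAO charges are ours, at B3LYP-D3(BJ)/def2-SVP on the set's geometries.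

Geometry comes before energies. For the ring-closing bond the optimised saddle point has a C5-C8 distance of 2.45 Å at the transition state. On that distance: the forecast of 2.05 Å for C5-C8 came out 0.40 Å too short. The bond order goes with the length, and the saddle point shows C5-C8 with a bond order of 0.19. The urea bond that breaks comes next, and here the structure has a C8-N2 distance of 2.04 Å. The forecast of 1.95 Å for C8-N2 came out 0.09 Å too short, which counts as a hit. Its partner numbers are C8-N2 with a bond order of 0.34 and C5-C9 with a bond order of 0.28. The two bonds at the acetyl carbon complete the four-membered array, with a C9-N2 distance of 1.44 Å and a C5-C9 distance of 2.29 Å.

How far has each bond come? For the two bonds that form: C5-C8 has made 20% of its change in bond order, and C9-N2 has made 82% of its change in bond order. For the two bonds that break: C5-C9 has made 69% of its change in bond order, and C8-N2 has made 71% of its change in bond order. Worth keeping in mind for the ring closure: at the transition state, C9-N2 is further along than C5-C8. The same holds against both breaking bonds: at the transition state, C5-C9 is further along than C5-C8, and at the transition state, C8-N2 is further along than C5-C8. Over the whole set, on average the four forming and breaking bonds stand at 61% of their change in bond order at the transition state. As to where the saddle point stands between the two sides, the blind forecast that the transition state would be late holds: this is a late transition state.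

Energies at the end. Between reactant and products the data set has a reaction energy that comes to 50.2 kcal/mol. For the back reaction there is a reverse barrier of 36.3 kcal/mol above the separate products. In the forward direction the calculation gives a barrier of 86.5 kcal/mol above the reactant. Against this number, the blind forecast of 72.0 kcal/mol for the barrier came out 14.5 kcal/mol too low.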